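At the reactant end of the path the drawing shows two separate molecules, and every question about this step starts from how their atoms are joined: `Br[C:8]#[N+:5][O-:1].CC[C:9](C)=[S:6]>>CC[C@:9]1(C)[O:1][N:5]=[C:8](Br)[S:6]1`. On the left, `[O-:1][N+:5]#[C:8]Br` is a chain of four atoms: bromine on C8, C8 triply bonded to N5, and N5 bonded to O1. N5 carries a formal positive charge and O1 a formal negative one. Beside it, `CC[C:9](C)=[S:6]` has C9 double-bonded to S6, and C9 also bears a methyl group and an ethyl group; this molecule carries no formal charge.

As drawn, from left to right, this step is a 1,3-dipolar cycloaddition of a nitrile oxide to a thiocarbonyl group.

Reading the two sides against each other gives the bonds at stake. C8-S6 forms, joining the bromine-bearing carbon to sulfur. O1-C9 forms, joining the oxygen to the carbon that holds the methyl and ethyl groups. S6-C9 drops to a single bond. C8-N5 is drawn triple on the left and double on the right, and the formal charges on N5 and O1 are gone from the right-hand side. The drawn product holds a five-membered ring, running O1, N5, C8, S6, C9 and back to O1, with bromine still on C8 and with C9 bonded to four different groups: methyl, ethyl, O1 and S6.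

The drawing leaves open where the transition state stands on the path and how high it lies. Two conventions apply from here on. Unless something else is named, an energy here is an electronic energy at B3LYP-D3(BJ)/def2-SVP in the gas phase, and a barrier is counted from the complex of the two partners. The charges are IAO charges and the bond orders are of Wiberg's kind, in the IAO basis.

Where does the transition state lie? The transition state comes at 26% of the stretch of the path in which the bonds change. The pairs to watch along the way are S6 with C8 and O1 with C9. At 25% of the stretch of the path in which the bonds change the electronic energy at B3LYP-D3(BJ)/def2-SVP in the gas phase is 6.3 kcal/mol above the complex of the two partners, with C8-S6 at 2.52 Å (bond order 0.22), O1-C9 at 2.47 Å (0.16).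

How high is the climb? The calculation gives a barrier of 6.3 kcal/mol in electronic energy above the complex of the two partners at B3LYP-D3(BJ)/def2-SVP in the gas phase. Beside it stands a barrier of 8.5 kcal/mol in electronic energy above the complex of the two partners at ωB97M-V/def2-TZVP//B3LYP-D3(BJ)/def2-SVP in the gas phase.

How far have the two forming bonds come at the transition state? The two forming bonds have made 20% of their change in bond order at the transition state, on average: by that measure (under 40% early, over 60% late) it is early; where it lies on the way, in per cent of the stretch, is another measure. Along the path the bonds change in one stage.

At S6 and O1 the new contacts are again the ones to read. At 75% of the stretch of the path in which the bonds change the electronic energy at B3LYP-D3(BJ)/def2-SVP in the gas phase is 15.2 kcal/mol below the complex of the two partners, with C8-S6 at 2.00 Å (bond order 0.84), O1-C9 at 1.86 Å (0.64). At 75% of that stretch the path is not yet at its end: the energy there lies 24.4 kcal/mol above the minimum at the product end of the path. The step as a whole has a -39.6 kcal/mol reaction energy in electronic energy between the minima at the two ends of the path at B3LYP-D3(BJ)/def2-SVP in the gas phase. For steps of this kind the more reliable ωB97M-V/def2-TZVP puts the reaction energy about 10 kcal/mol lower than B3LYP-D3(BJ)/def2-SVP does, which would make it about -50 kcal/mol for this step.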